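`CC1(C(F)(F)F)C[C:8](=[O+:4][O-:2])C1`

Take the drawing with me, and look at what sits on and around the atoms labelled C8, O4 and O2: `CC1(C(F)(F)F)C[C:8](=[O+:4][O-:2])C1>>CC1(C(F)(F)F)C[C:8]2(C1)[O:4][O:2]2`. As drawn, from left to right, this step is a closure of a carbonyl oxide to a dioxirane. What do you see on the left? You see a molecule that is neutral overall and carries two formal charges: O4 has the plus and O2 has the minus. O2 is the terminal atom of the chain that runs from C8 through O4, and a double bond joins C8 to O4. What carries that chain? C8 belongs to a carbon ring. That ring has four atoms. Where are the substituents? The ring carbon across from C8 bears a methyl group and a trifluoromethyl group. Now turn to the right side, where the dioxirane stands. Which bond is new there? C8-O2 forms, and the end of the chain closes back onto the carbon that carries it. What happens to the double bond? C8-O4 drops to a single bond. And the formal charges? Both are gone on the right, where O2 and O4 each have two single bonds. The new ring has three atoms. It shares one atom with the carbon ring, and that atom is C8. Energies, geometries and harmonic frequencies alike come from B3LYP-D3(BJ)/def2-SVP, gas phase; for both reaction energies the reactant side's energy is taken off the product side's: a difference between the reactant and the product, each at its lowest located minimum; the class is one in which one molecule becomes another; the free energies refer to 298.15 K and to ideal gases at 1 atm each; by the entropy term is meant minus the temperature times the step's change of entropy: plus where entropy falls, minus where it rises. A correction of +1.4 kcal/mol leads from this step's reaction energy of -22.7 kcal/mol in electronic energy to -21.3 kcal/mol in free energy. The entropy term alone comes to +0.9 kcal/mol: as many molecules leave as entered, and what changes is mostly vibration; zero-point energy and thermal enthalpy account for the other +0.5 kcal/mol of the correction. Across all classes, over 17,607 computed steps in which one molecule becomes another (none larger than 26 non-hydrogen atoms), the corrections have +0.1 kcal/mol as their median, and four in five of them lie from -1.6 kcal/mol to +3.1 kcal/mol; for any such step of a class not counted here the rule by the count of molecules lets the electronic reaction energy stand as the estimate; margin 3.0 kcal/mol. For the 32 steps counted in this class alone the correction has a median of +1.1 kcal/mol and spans +0.3 kcal/mol to +1.6 kcal/mol in four cases of five; this step's own correction lies inside that range. Knowing the class sharpens the estimate: add 1.1 kcal/mol to the electronic reaction energy of a further step to reach the one in free energy, margin 0.8 kcal/mol (how far that range reaches from its median: at least four in five of the counted steps stay within that margin); a margin here is on the correction alone, not on the reaction energy's own accuracy; 0.8 kcal/mol on a median correction of 1.1 kcal/mol: more than half: what the class adds for a further step is the direction of the correction more than a number. On this step the rule by the count of molecules adds nothing: -22.7 kcal/mol against -21.3 kcal/mol computed, 1.4 kcal/mol apart, inside the count's margin of 3.0 kcal/mol. The class's rule on this step: -22.7 kcal/mol plus 1.1 kcal/mol gives -21.6 kcal/mol, which lies 0.3 kcal/mol from the computed -21.3 kcal/mol, inside the class's margin of 0.8 kcal/mol; here the class's rule comes nearer.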